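The forecaster thought of a polarity match on seeing this step: `COC(=O)[C:4](C(C)=O)=[N+:7]=[N-:6].C/[CH:3]=[CH:5]\OC(F)(F)F>>COC(=O)[C@:4]1(C(C)=O)[N:7]=[N:6][C@@H:3](C)[C@H:5]1OC(F)(F)F`. The step drawn here, read from left to right, is a 1,3-dipolar cycloaddition of a diazo compound to an alkene. Partner A is `COC(=O)[C:4](=[N+:7]=[N-:6])C(C)=O`, which bears C4, N6 and N7, and partner B is `C/[CH:3]=[CH:5]\OC(F)(F)F`, which bears C3 and C5.

Reading the drawing, for later me. C4 carries the ester group and the acetyl group and is the carbon end of the diazo unit, with N7 next to it and N6 outermost. In partner B, C3 carries the methyl group and C5 carries an oxygen with a trifluoromethyl group on it. These two substituents are drawn cis across the double bond. The product is a ring of five atoms: C4, N7, N6, C3 and C5. The new bonds are C4-C5 and N6-C3. In the drawn product, C4 has four single bonds, to the ester carbon, the acetyl carbon, N7 and C5, the C3-C5 double bond has become a single bond, and N7 and N6 are joined by a double bond. Three stereocentres are drawn in the ring, at C4, C3 and C5.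

Now the reasoning from those structures alone. The forecaster reasoned that the ester and acetyl groups on C4 would make partner A electron-poor. It reasoned that N6 would be the electrophilic end of partner A. Partner B should be only mildly nucleophilic, because the trifluoromethyl group would weaken the donation from the oxygen. C3 was thought to be its nucleophilic carbon. The forecaster concluded that the pairing of N6 with C3 would carry the main charge transfer.

On the height of the barrier, the forecaster argued that the weakened alkene would push it up. It also thought that the two carbonyl groups on C4 and the cis alkene would add to the climb. The forecaster assumed that the entropy cost of bringing two molecules together would be a large share of the barrier.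

On the lengths, the forecaster expected N6-C3 to stand at a distance usual for a forming carbon-nitrogen bond. The forecaster reasoned that C4-C5 would be clearly the longer of the two. On the overall look of the saddle point, the forecaster concluded that the transition state would be central.

Now the calculation. Convention for everything below: unless the sentence names something else, read every energy as free energy (low modes after Grimme, 1 atm) at ωB97M-V/def2-TZVP on geometries from B3LYP-D3(BJ)/def2-SVP in the gas phase and every barrier as measured from the separated molecules. The shape of the path comes ahead of any height. The path has a single stage.

Electronic energy first: the path carries a barrier of 20.5 kcal/mol above the separated molecules, in electronic energy at B3LYP-D3(BJ)/def2-SVP in the gas phase. The barrier, counted from the separated molecules, falls by 1.2 kcal/mol on the way from the gas phase into the SMD (solvation model based on density) continuum model of acetonitrile, at B3LYP-D3(BJ)/def2-SVP, in electronic energy. The barrier, counted from the separated molecules, moves by 0.2 kcal/mol on the way from the gas phase into the SMD (solvation model based on density) continuum model of toluene, at B3LYP-D3(BJ)/def2-SVP, in electronic energy: the two values count as about the same. Then free energy, across the methods. With the saddle point and the minima on both sides kept as optimised at B3LYP-D3(BJ)/def2-SVP, the barrier in free energy (low modes after Grimme, 1 atm) above the separated molecules in the gas phase comes to 36.2 kcal/mol at B3LYP-D3(BJ)/def2-SVP, 38.7 kcal/mol at M06-2X/6-31G(d), 41.8 kcal/mol at ωB97X-D/6-311+G(d,p), 39.7 kcal/mol at ωB97X-D/def2-SVP and 41.8 kcal/mol at ωB97M-V/def2-TZVP. The blind forecast of 27.0 kcal/mol for the barrier in free energy (low modes after Grimme, 1 atm) above the separated molecules at ωB97M-V/def2-TZVP//B3LYP-D3(BJ)/def2-SVP in the gas phase came out 14.8 kcal/mol too low.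

Where does the energy go at the saddle point? Partner A needs 30.1 kcal/mol of electronic energy to distort partner A into its transition-state shape at B3LYP-D3(BJ)/def2-SVP in the gas phase. Partner B needs 14.0 kcal/mol of electronic energy to distort partner B into its transition-state shape at B3LYP-D3(BJ)/def2-SVP in the gas phase. The contact between them brings an electronic interaction energy of -23.5 kcal/mol between the two distorted partners at the transition state at B3LYP-D3(BJ)/def2-SVP in the gas phase. For the balance of the whole step, the books close on a reaction energy that comes to -5.5 kcal/mol between the separate, relaxed molecules of the two sides, in free energy (low modes after Grimme, 1 atm) at ωB97M-V/def2-TZVP//B3LYP-D3(BJ)/def2-SVP in the gas phase.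

Now the geometry of the saddle point. The optimised structure has a C4-C5 distance of 2.21 Å at the transition state. The forecast of 2.45 Å for C4-C5 came out 0.24 Å too long. The other new bond shows an N6-C3 distance of 2.03 Å. The forecast of 2.15 Å for N6-C3 came out 0.12 Å too long, which counts as a hit. For scale, the product end of the path has a C4-C5 distance of 1.54 Å at the product end of the path and an N6-C3 distance of 1.48 Å.

One more convention: by bond order is meant the Wiberg bond order in the IAO basis, by charge the IAO charge, at B3LYP-D3(BJ)/def2-SVP. The two new bonds stand at a bond order of 0.37 for C4-C5 at the transition state and a bond order of 0.44 for N6-C3. The bonds already present in the partners show a bond order of 1.15 for C4-N7, a bond order of 1.42 for C5-C3 and a bond order of 2.26 for N7-N6. C4-C5 has covered 39% of the way to its product bond order, and N6-C3 has covered 45% of the way to its product bond order. The two forming bonds have made 42% of their change in bond order on average. The blind forecast that the transition state would be central holds: this is a central transition state.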